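On the left of `O=[N+]([O-])[C:5]1=[CH:8][CH2:3][S:7][CH:2]=[CH:6]1>>O=[N+]([O-])/[C:5]([CH:8]=[CH2:3])=[CH:6]/[CH:2]=[S:7]`, the nitro group sits on C5, and C5 carries the ring double bond to C8. C8 is bonded to C3, the saturated ring carbon with its two hydrogens, and C3 is bonded to S7. On its other side S7 is bonded to C2, which bears one hydrogen and a double bond to C6, and C6 is bonded to C5 in the six-membered ring of sulfur and five carbons. The step drawn here, read from left to right, is a six-electron ring opening of a 2H-thiopyran, in which the bond from sulfur to the saturated ring carbon breaks, to an open-chain thiocarbonyl compound with a cis middle double bond. S7-C3 breaks. In the open chain S7-C2 rises to a double bond, with sulfur as the terminal atom at C2. C3-C8 rises to a double bond, and C3 is a methylene end. C5-C6 rises to a double bond, while C8-C5 and C6-C2 each drops to a single bond. Gas phase, electronic energies, barriers from the reactant at its lowest located minimum; the geometries come from B3LYP-D3(BJ)/def2-SVP. +0.6 kcal/mol: by so much this step's barrier moves from B3LYP-D3(BJ)/def2-SVP, 25.4 kcal/mol, to B3LYP-D3(BJ)/def2-TZVP, 26.0 kcal/mol. The median move among 290 steps of its class computed alike is +0.3 kcal/mol; the middle eight tenths reach from +0.1 kcal/mol to +0.7 kcal/mol: this step lies inside that span. At +0.3 kcal/mol the class's median move adds little, so the allowance matters most; take the barrier at B3LYP-D3(BJ)/def2-SVP of a next step computed alike and add the median of its class; the barrier at B3LYP-D3(BJ)/def2-TZVP should lie within 0.4 kcal/mol of that: among the steps counted the allowance covered eight of ten or more. For this step the sum of 25.4 kcal/mol and the median is 25.7 kcal/mol; the barrier at B3LYP-D3(BJ)/def2-TZVP is 26.0 kcal/mol, 0.3 kcal/mol away, within the allowance; without the median the distance is 0.6 kcal/mol. The 290 steps counted include this step. B3LYP-D3(BJ)/def2-TZVP puts this step's barrier too low: on the same geometries ωB97M-V/def2-TZVP gives 33.2 kcal/mol.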